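`Fc1ccccc1-[n:9]1[n:8][cH:3][n:6][n:2]1`

Start with the drawing, and read it before you reason about anything. You have a five-membered ring of four nitrogens and one carbon. N9 carries a phenyl ring with a fluorine on the carbon next to the point of attachment, and C3 carries only a hydrogen. Going round the ring, N9 is bonded to N8 and N2, C3 is bonded to N8 and N6, and N6 closes the chain to N2. Here is the reaction as drawn: `Fc1ccccc1-[n:9]1[n:8][cH:3][n:6][n:2]1>>Fc1ccccc1[N-:9][N+:8]#[CH:3].[N:6]#[N:2]`. The step drawn here, read from left to right, is a loss of dinitrogen from a 2-substituted tetrazole to a nitrile imine.

Two bonds break, C3-N6 and N9-N2, and no bond on the drawn list forms. In the drawn fragment N9 bears a negative charge and N8 a positive one, C3-N8 is a triple bond, and N2-N6 is the triple bond of dinitrogen.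

What should you expect from the structures alone? The forecaster reasoned that dinitrogen would reward the system only once both bonds were largely broken, and it judged the barrier from that. The forecaster reasoned that N9-N2 would stretch first because lone pairs repel across that nitrogen-nitrogen bond. The forecaster also thought that the aryl ring could spread the lone pair developing on N9. The forecaster expected the stronger C3-N6 to lag. The forecaster expected a late transition state because it pictured the product side as uphill. The forecaster pictured one concerted event in a single stage, with no hidden intermediate.

Now walk along the path. The setting, unless another is named: electronic energy, B3LYP-D3(BJ)/def2-SVP, the gas phase, with a barrier measured from the minimum at the reactant end of the path. Charges are IAO charges and bond orders are Wiberg bond orders in the IAO basis.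

Keep your eye on C3-N6 and N9-N2: once 2% of the stretch of the path in which the bonds change lies behind, the electronic energy at B3LYP-D3(BJ)/def2-SVP in the gas phase has come to 9.1 kcal/mol above the minimum at the reactant end of the path; C3-N6 measures 1.36 Å (bond order 1.31), N9-N2 measures 1.44 Å (1.14).

Do the two bonds change together or one after the other? The blind forecast that N9-N2 would change before C3-N6 along the path holds: along the path N9-N2 changes before C3-N6. For the two bonds in turn, N9-N2 reaches half of its change at 30% of the stretch of the path in which the bonds change, and C3-N6 reaches half of its change at 62% of that stretch.

Where does the transition state lie? The transition state lies at 67% of that stretch.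

How high is the climb to it? The calculation gives a 45.7 kcal/mol barrier above the minimum at the reactant end of the path, in electronic energy at ωB97M-V/def2-TZVP//B3LYP-D3(BJ)/def2-SVP in the gas phase. The path itself has a 37.5 kcal/mol barrier above the minimum at the reactant end of the path, in electronic energy at B3LYP-D3(BJ)/def2-SVP in the gas phase. The blind forecast of 40.0 kcal/mol for the barrier in electronic energy above the minimum at the reactant end of the path at B3LYP-D3(BJ)/def2-SVP in the gas phase came out 2.5 kcal/mol too high.

On the bond orders at that saddle point, the blind forecast that the transition state would be late holds: at the transition state the two breaking bonds stand, on average, at 70% of their change in bond order; under 40% counts as early and over 60% as late, so it is late; the per cent of the stretch measures something else, the place on the way.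

And what shape does the path have? The blind forecast that the path would run in one stage does not hold: the path runs in two stages through a single transition state, with no minimum between them.

Now read C3-N6 and N9-N2 once more: once 74% of the stretch of the path in which the bonds change lies behind, the electronic energy at B3LYP-D3(BJ)/def2-SVP in the gas phase has come to 36.0 kcal/mol above the minimum at the reactant end of the path; C3-N6 measures 1.91 Å (bond order 0.37), N9-N2 measures 2.31 Å (0.20). From the point at 74% of that stretch the energy has 19.7 kcal/mol yet to fall to the minimum at the product end of the path. The step as drawn carries a reaction energy of 16.3 kcal/mol between the minima at the two ends of the path, in electronic energy at B3LYP-D3(BJ)/def2-SVP in the gas phase.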